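`Cl[C:3]#[N+:4][O-:1].C[C:2]1=[CH:5]CCC1=O`

When the group on C2 of a five-membered cyclic enone is exchanged, what moves along with the barrier of its addition to `[O-][N+]#CCl`? All four members share one reaction, written here for the methyl member: `Cl[C:3]#[N+:4][O-:1].C[C:2]1=[CH:5]CCC1=O>>C[C@:2]12C(=O)CC[C@H:5]1[O:1][N:4]=[C:3]2Cl`. Two bonds form, C3-C2 and O1-C5, and no bond breaks as drawn. C2-C5 drops to a single bond. C3-N4 is a triple bond as drawn in the reactant and a double bond as drawn in the product. At the transition state, C3, N4, O1, C5 and C2 are joined in a ring of five atoms. In each product, the new ring shares the edge C2-C5 with the carbocycle, and C3 keeps its chlorine.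

The four enones differ in one place: `C[C:2]1=[CH:5]CCC1=O` carries the methyl group on C2, `O=C1CC[CH:5]=[C:2]1Br` the bromo group, `CO[C:2]1=[CH:5]CCC1=O` the methoxy group and `COC(=O)[C:2]1=[CH:5]CCC1=O` the methoxycarbonyl group. The group therefore sits directly on a reacting carbon, the alkene carbon beside the ring ketone, while C5 bears a hydrogen in all four. The atom attached to C2 sorts the members as drawn: carbon in the methyl and methoxycarbonyl members, oxygen in the methoxy member, bromine in the bromo member. The methoxycarbonyl member alone places a second carbonyl group on C2. Three questions are open. How high is each barrier, what does each transition state look like, and which charge goes along with the barrier?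

How high does each addition climb? Energies are given in electronic energy at ωB97M-V/def2-TZVP//B3LYP-D3(BJ)/def2-SVP in the gas phase, unless something else is named, and a barrier is counted from the separated molecules. The four additions line up, in rising order of the barrier in electronic energy above the separated molecules at ωB97M-V/def2-TZVP//B3LYP-D3(BJ)/def2-SVP in the gas phase: the methoxycarbonyl member, 6.0 kcal/mol; the bromo member, 8.5 kcal/mol, and the methyl member, 8.8 kcal/mol, about the same; the methoxy member, 10.9 kcal/mol. The four barriers span a range of 4.9 kcal/mol between the lowest and the highest value of the barrier in electronic energy above the separated molecules at ωB97M-V/def2-TZVP//B3LYP-D3(BJ)/def2-SVP in the gas phase in the series.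

What of the overall change? Ring closure to `C[C@]12C(=O)CC[C@H]1ON=C2Cl` comes with a reaction energy of -55.4 kcal/mol in electronic energy between the separate, relaxed molecules of the two sides at ωB97M-V/def2-TZVP//B3LYP-D3(BJ)/def2-SVP in the gas phase for the methyl member. Closure to `O=C1CC[C@@H]2ON=C(Cl)[C@]12Br` comes with a reaction energy of -53.8 kcal/mol in electronic energy between the separate, relaxed molecules of the two sides at ωB97M-V/def2-TZVP//B3LYP-D3(BJ)/def2-SVP in the gas phase for the bromo member. For `CO[C@]12C(=O)CC[C@H]1ON=C2Cl` the calculation has a reaction energy of -51.0 kcal/mol in electronic energy between the separate, relaxed molecules of the two sides at ωB97M-V/def2-TZVP//B3LYP-D3(BJ)/def2-SVP in the gas phase for the methoxy member. The figure for `COC(=O)[C@]12C(=O)CC[C@H]1ON=C2Cl` is a reaction energy of -54.7 kcal/mol in electronic energy between the separate, relaxed molecules of the two sides at ωB97M-V/def2-TZVP//B3LYP-D3(BJ)/def2-SVP in the gas phase for the methoxycarbonyl member.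

Now the saddle points themselves. By bond order is meant the Wiberg bond order in the IAO basis, by charge the IAO charge, at B3LYP-D3(BJ)/def2-SVP. The transition state is early in all four members. The optimised structures have 2.28 Å for C3-C2 and 2.31 Å for O1-C5 at the transition state of the methyl member, and 2.26 Å for C3-C2 and 2.24 Å for O1-C5 at the transition state of the bromo member. The remaining two have 2.25 Å for C3-C2 and 2.26 Å for O1-C5 at the transition state of the methoxy member, and 2.30 Å for C3-C2 and 2.21 Å for O1-C5 at the transition state of the methoxycarbonyl member. How far have the new bonds come in the bromo member? C3-C2 has covered 25% of the way to its product bond order at the transition state of the bromo member, and O1-C5 has covered 27% of the way to its product bond order. At the transition state of the bromo member, O1-C5 and C3-C2 are about equally far along.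

The charges on the two alkene carbons remain. The carbon that bears the group comes next, in rising order of the charge on C2 at the transition state: the bromo member, -0.15 e, and the methoxycarbonyl member, -0.14 e, about the same; the methyl member, -0.06 e; the methoxy member, 0.13 e. Does the barrier go along with the charge on C2?

Among the four members, in every pair that differs in both, the lower barrier in electronic energy above the separated molecules at ωB97M-V/def2-TZVP//B3LYP-D3(BJ)/def2-SVP in the gas phase goes with the more negative charge on C2 at the transition state; in one further pair the barrier differs though that charge does not.

The other alkene carbon is C5, the atom that takes up O1. Its values come out, in rising order of the charge on C5 at the transition state: the methoxy member, -0.13 e; the methyl member, -0.07 e, and the bromo member, -0.06 e, about the same; the methoxycarbonyl member, -0.03 e. Does the barrier go along with the charge on C5?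

Among the four members, in every pair that differs in both, the lower barrier in electronic energy above the separated molecules at ωB97M-V/def2-TZVP//B3LYP-D3(BJ)/def2-SVP in the gas phase goes with the less negative charge on C5 at the transition state.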